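As drawn in `COC(=O)C[N-:8]/[N+:2](C)=[N:1]/C.C[CH:5]=[CH2:9]>>COC(=O)C[N:8]1[N:2](C)[N:1](C)[CH2:9][C@@H:5]1C`, the three nitrogens of the open chain carry different groups: a methyl group sits on N1, a second methyl group sits on N2, and N8 carries a methylene group bonded to the carbonyl carbon of a methyl ester. N2 bears the formal positive charge and N8 the formal negative charge, while N1 is doubly bonded to N2 and carries no formal charge. The ester carbonyl carbon is thus one atom removed from N8. The partner is propene: C9 is its methylene end, with two hydrogens, and C5 is its methine carbon, with one hydrogen and a methyl group.

The step drawn here, read from left to right, is a 1,3-dipolar cycloaddition of an azimine to an alkene.

The two ends of the nitrogen chain, N1 and N8, are the atoms that bond to the alkene. N1-C9 forms between the methylated end nitrogen and the methylene end of propene. N8-C5 forms between the nitrogen bearing the ester side chain and the carbon bearing the methyl group. N1-N2 drops to a single bond, and C9-C5 drops to a single bond. N2-N8 is drawn as a single bond in both the reactant and the product. No atom leaves, and the single product is `COC(=O)C[N:8]1[C@@H:5](C)[CH2:9][N:1](C)[N:2]1C`. That product is a saturated ring of five atoms, three nitrogens and two carbons, in the ring order N8, N2, N1, C9, C5, closing back to N8. The formal charges of the reactant are gone in the drawn product, and each ring nitrogen carries one substituent: the ester side chain on N8, a methyl group on N2 and a methyl group on N1. C5 keeps its methyl group and is drawn as a stereocentre with a defined configuration, while C9 is a ring methylene. The methyl-bearing C5 is thus the ring neighbour of N8, and the methylene C9 is the ring neighbour of N1. At the saddle point the reacting atoms form a ring of five atoms, and the transition state is endo.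

Energies are electronic, at B3LYP-D3(BJ)/def2-SVP in the gas phase, counted from the complex of the two partners; how far a bond has come means the share made of its change in Wiberg bond order between the path's two ends. 14.6 kcal/mol is the barrier, -26.8 kcal/mol the reaction energy. The saddle point has N1-C9 at 2.06 Å (bond order 0.43) and N8-C5 at 2.16 Å (bond order 0.37). There the two forming bonds have come 41% of their way on the mean; in its class, 45 steps computed alike, the median is 39% and eight of ten lie between 35% and 41%: this step lies at the upper edge of that span, within a point of its end. Cut in two at their median reaction energy, -26.9 kcal/mol, these steps part so: the more downhill half has its saddle points at a median of 38%, the other half at 40%: in this class the bonds have come less far at the saddle points of the more downhill steps; this step is of the less downhill half. Three classes, computed alike and ordered by their median reaction energies, each with that median and, behind it, the median of how far the bonds have come at its saddle points: 258 steps of the kind a 1,3-dipolar cycloaddition of an azomethine ylide to an alkene: -43.0 kcal/mol, 27%; this step's own class, 45 steps: -26.9 kcal/mol, 39%; 34 steps of the kind a [2+2] cycloreversion of a beta-lactam to an alkene and an isocyanate: +13.8 kcal/mol, 66%. Eight of ten or more of the steps of this step's class keep within 4 points of its median; allow for as much on a next step of the class; less far the more downhill that next step is.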